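The reaction as drawn is `C(=O)(Oc1c2c(oc3c2[c:8]c(OC[CH:3]=[CH2:1])c(O)c3)c2c(c1OC(C)=O)c1c(o2)cc(c(c1)O)O)C>>c12oc3c4c(c5c(o4)cc(O)c4[c:8]5[C@@H:3](CO4)[CH2:1])c(OC(C)=O)c(OC(C)=O)c3c1cc(O)c(c2)O`. In the reactant C8 is the radical carbon of an aryl ring. Its neighbour on that ring bears the allyl ether oxygen, and the carbon beyond that bears a hydroxyl group. On its other side C8 is joined to a carbon at the fusion with a furan ring. The ether oxygen carries a methylene group joined to C3, and C3 is double-bonded to the terminal C1. As drawn, the step is a closure of a five-membered ring by an aryl radical at an allyl group. C3-C8 forms and C1-C3 drops to a single bond. In the product C1 is a methylene radical end.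

The forecaster reasoned that the radical would be very reactive, with its electron in a high-energy in-plane orbital. It expected an early transition state, since a strong carbon-carbon sigma bond would replace an alkene pi bond. From the structures one would expect the tether to hold the alkene within reach of that orbital. The forecaster reasoned that the main cost would lie in turning the allyl chain so that the alkene sat above C8. The forecaster judged that the bay around C8 would add a small cost.

The alkene of the reactant shows C1-C3 at 1.32 Å at the reactant end. The saddle point has C3-C8 of length 2.29 Å at the saddle and a C1-C3 distance of 1.35 Å at the saddle point. Concerning the forming bond, the guess of 2.32 Å for C3-C8 proved 0.03 Å too long. The optimised product carries C3-C8 at 1.52 Å in the path's last minimum and a C1-C3 distance of 1.49 Å at the path's product end.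

Coordinates and energies were taken from OrbMol v2, which is a neural network potential. For the energies, the measure is gas-phase electronic energy, from the path's first minimum. The calculation assigns this step a barrier that comes to 1.9 kcal/mol. The blind guess of 5.5 kcal/mol for the barrier was 3.6 kcal/mol too high. Between the two sides of the step stands a -35.1 kcal/mol reaction energy between the path's two minima. The barrier rests on one starting conformer. The potential stands in for ωB97M-V/def2-TZVPD.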